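Let us put the step on the board and read it from left to right: `FC(F)[CH2:8][OH:5].C1C[C:3](=[O:6])C1>>FC(F)[CH:8]=[O:5].C1C[CH:3]([OH:6])C1`. The forecaster thought at once that this step should be costly. It reasoned that nothing like a metal or an acid would be there to organize the two transfers.

Let us name what we are looking at. As drawn, from left to right, this step is an uncatalysed transfer of two hydrogens from an alcohol to a carbonyl group. Partner A is `[OH:5][CH2:8]C(F)F`, which bears H5, O5, C8 and H8, and partner B is `[O:6]=[C:3]1CCC1`, which bears C3 and O6. In partner A, C8 carries O5, H8 and a difluoromethyl group, and O5 carries H5. Partner B is a ketone in a ring of four carbons. Its carbonyl group joins C3 to O6. Reading across the arrow, H8-C8 and O5-H5 break, H8-C3 and H5-O6 form, C8-O5 rises to a double bond, and C3-O6 drops to a single bond.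

Now back to the forecaster's line of thought. The forecaster reasoned that the hydride would have to leave a carbon not yet stabilized as a carbonyl. It reasoned that the receiving carbonyl would have to accept that hydride with its oxygen only partly protonated. The difluoromethyl group was thought to make matters worse by drawing electron density away from C8. The four-membered ring of partner B should ease the arrival of the hydride. The forecaster judged these two effects against each other to reach a figure for the barrier.

Then the forecaster pictured H5 in mid-transfer. It reasoned that charge arriving on O6 with the hydride would pull H5 toward that oxygen. It reasoned that O5 would release H5 on gaining carbonyl character. The forecaster inferred a length for O5-H5 and another for H5-O6 from this. The forecaster judged that the overall energy change should be small or mildly uphill. It concluded that the transition state should stand near the middle of the path.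

Now we turn to the calculation and begin at the saddle point, which has a single imaginary frequency of 1279i cm-1. The path runs in one stage. We take the bond that H5 leaves. For O5-H5 the computed path has O5-H5 at 0.98 Å at the reactant end of the path and then O5-H5 at 1.27 Å at the transition state. The forecast of 1.10 Å for O5-H5 turned out 0.17 Å too short. At the other oxygen the path ends with H5-O6 at 0.97 Å at the product end of the path, and the saddle point has H5-O6 at 1.13 Å at the transition state. The forecast of 1.35 Å for H5-O6 turned out 0.22 Å too long.

H8 is the other traveller. For H8-C8 we find H8-C8 at 1.11 Å at the reactant end of the path and then H8-C8 at 1.32 Å at the transition state. For H8-C3 we find H8-C3 at 1.34 Å and then H8-C3 at 1.11 Å at the product end of the path.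

We now need a measure of bond change, and the bond orders are of Wiberg's kind, in the IAO basis and the charges are IAO charges, at B3LYP-D3(BJ)/def2-SVP. Around H5 the saddle point has an O5-H5 bond order of 0.36 at the transition state beside an H5-O6 bond order of 0.51. Around H8 it has an H8-C8 bond order of 0.47 beside an H8-C3 bond order of 0.44. The two carbon-oxygen bonds stand at a C8-O5 bond order of 1.35 and a C3-O6 bond order of 1.30. At the transition state, H5-O6 and O5-H5 are about equally far along, and H8-C8 and H8-C3 are about equally far along at the transition state. On average the four forming and breaking bonds stand at 53% of their change in bond order at the transition state, with a synchronicity of 0.95 at the transition state. The blind forecast that the transition state would be central holds: the saddle point is central.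

Where does the charge go at this point? Partner A has given up 0.14 e of charge at the transition state, and partner B has taken up 0.14 e of charge at the transition state. The carbon that H8 leaves has -0.06 e on C8 at the reactant end of the path and then 0.10 e on C8 at the transition state. The carbon that receives H8 has 0.41 e on C3 at the reactant end of the path and then 0.28 e on C3 at the transition state. On the orbital side, the gap from the HOMO of partner A to the LUMO of partner B at B3LYP-D3(BJ)/def2-SVP, 7.2 eV, is smaller than the gap from the HOMO of partner B to the LUMO of partner A at B3LYP-D3(BJ)/def2-SVP, 8.2 eV.

Now for the energies, and energies are given in electronic energy at ωB97M-V/def2-TZVP//B3LYP-D3(BJ)/def2-SVP in the gas phase and a barrier is counted from the complex of the two partners, unless something else is named. Next comes a reaction energy that comes to 19.2 kcal/mol in electronic energy between the minima at the two ends of the path at ωB97M-V/def2-TZVP//B3LYP-D3(BJ)/def2-SVP in the gas phase. At this level and between these minima, the step is further uphill than the forecaster guessed. What does it cost to bring each partner into shape? The electronic distortion energy of partner A at B3LYP-D3(BJ)/def2-SVP in the gas phase, 59.3 kcal/mol, is larger than that of partner B, 17.6 kcal/mol. The two partners then meet with an electronic interaction energy of -52.1 kcal/mol between the two distorted partners at the transition state at B3LYP-D3(BJ)/def2-SVP in the gas phase. The 59.3 kcal/mol of electronic energy to distort partner A, the 17.6 kcal/mol of electronic energy to distort partner B and the electronic interaction energy of -52.1 kcal/mol between them add up to the barrier of 24.8 kcal/mol in electronic energy above the separated molecules at B3LYP-D3(BJ)/def2-SVP in the gas phase. The figure we came for is a barrier that comes to 43.6 kcal/mol in electronic energy above the complex of the two partners at ωB97M-V/def2-TZVP//B3LYP-D3(BJ)/def2-SVP in the gas phase. The blind forecast of 45.0 kcal/mol for the barrier in electronic energy above the complex of the two partners at ωB97M-V/def2-TZVP//B3LYP-D3(BJ)/def2-SVP in the gas phase turned out 1.4 kcal/mol too high, which counts as a hit.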